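`C[B:6](C)[CH2:5][C:8](c1cccc(F)c1)=[O:4]`

The ketone carbon C8 carries the oxygen O4 and an aryl ring with fluorine in the meta position. Its third neighbour is the methylene carbon C5, and C5 holds boron B6, which bears two methyl groups. Boron therefore sits on the carbon beside the carbonyl group, three bonds away from O4 by way of C5 and C8 in one direction of counting the chain. The step as drawn is `C[B:6](C)[CH2:5][C:8](c1cccc(F)c1)=[O:4]>>C[B:6](C)[O:4][C:8](c1cccc(F)c1)=[CH2:5]`. Reading the two sides against each other, the B6-O4 bond forms and the B6-C5 bond breaks, while C8-O4 drops to a single bond and C5-C8 rises to a double bond. The step drawn here, read from left to right, is a 1,3-shift of boron from carbon to oxygen in an alpha-boryl ketone.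

The forecaster pictured boron swinging over to O4 with its empty orbital accepting a lone pair from that oxygen. It reasoned that the B6-C5 bond would loosen during that attack. It expected the activation to demand little beyond the geometric distortion of closing a ring through B6, C5, C8 and O4. The forecaster also judged that the methyl groups on boron would leave it electrophilic enough to keep the barrier from rising much. The forecaster argued that a boron-oxygen bond would be stronger than a boron-carbon bond. It expected conjugation of the new double bond with the aryl ring to compensate in part for the lost carbonyl group. It concluded that the product side should lie clearly below the reactant side.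

The level is ωB97M-V/def2-TZVP//B3LYP-D3(BJ)/def2-SVP in the gas phase and the energies are given in electronic energy, unless something else is named; a barrier is counted from the reactant at its lowest located minimum. For the climb to the saddle point, the calculation finds a barrier in electronic energy above the reactant at its lowest located minimum at ωB97M-V/def2-TZVP//B3LYP-D3(BJ)/def2-SVP in the gas phase that comes to 8.7 kcal/mol. The blind forecast of 12.0 kcal/mol for the barrier in electronic energy above the reactant at its lowest located minimum at ωB97M-V/def2-TZVP//B3LYP-D3(BJ)/def2-SVP in the gas phase lies 3.3 kcal/mol over the calculated value.

This is one saddle point, and its barrier can be quoted in several kinds of energy. Zero-point energy enters with a barrier in electronic energy with zero-point energy above the reactant at its lowest located minimum at ωB97M-V/def2-TZVP//B3LYP-D3(BJ)/def2-SVP in the gas phase that comes to 8.6 kcal/mol. Passing to enthalpy brings a barrier in enthalpy above the reactant at its lowest located minimum at ωB97M-V/def2-TZVP//B3LYP-D3(BJ)/def2-SVP in the gas phase that comes to 7.9 kcal/mol.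

The free energy of activation is the difference in free energy between the saddle point and the reactant minimum, the quantity that enters a rate expression. The harmonic treatment yields a barrier in free energy (harmonic, 1 atm) above the reactant at its lowest located minimum at ωB97M-V/def2-TZVP//B3LYP-D3(BJ)/def2-SVP in the gas phase that comes to 10.7 kcal/mol. A change of standard state brings a barrier in free energy (harmonic, 1 M) above the reactant at its lowest located minimum at ωB97M-V/def2-TZVP//B3LYP-D3(BJ)/def2-SVP in the gas phase that comes to 10.7 kcal/mol. The low modes after Grimme yield a barrier in free energy (low modes after Grimme, 1 atm) above the reactant at its lowest located minimum at ωB97M-V/def2-TZVP//B3LYP-D3(BJ)/def2-SVP in the gas phase that comes to 9.8 kcal/mol. The same change of standard state there brings a barrier in free energy (low modes after Grimme, 1 M) above the reactant at its lowest located minimum at ωB97M-V/def2-TZVP//B3LYP-D3(BJ)/def2-SVP in the gas phase that comes to 9.8 kcal/mol.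

The path then closes on the product. Its two ends show a -17.7 kcal/mol reaction energy in electronic energy between the minima at the two ends of the path at ωB97M-V/def2-TZVP//B3LYP-D3(BJ)/def2-SVP in the gas phase. The same two minima also show a -18.3 kcal/mol reaction energy in electronic energy between the minima at the two ends of the path at B3LYP-D3(BJ)/def2-SVP in the gas phase. The separated molecules show a -16.0 kcal/mol reaction energy in electronic energy between the separate, relaxed molecules of the two sides at ωB97M-V/def2-TZVP//B3LYP-D3(BJ)/def2-SVP in the gas phase. The blind forecast of -20.0 kcal/mol for the reaction energy in electronic energy between the separate, relaxed molecules of the two sides at ωB97M-V/def2-TZVP//B3LYP-D3(BJ)/def2-SVP in the gas phase lies 4.0 kcal/mol under the calculated value.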